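In `CC(=O)[N-:1][N+:9](C)=[CH2:6].CO[C:8](C)=[CH2:3]>>CO[C@:8]1(C)[CH2:6][N:9](C)[N:1](C(C)=O)[CH2:3]1` the bonds to be made are C6-C8 and N1-C3, and no bond has to be broken outright. C6-N9 drops to a single bond. C8-C3 drops to a single bond.

The step drawn here, read from left to right, is a 1,3-dipolar cycloaddition of an azomethine imine to an alkene.

The azomethine imine is `CC(=O)[N-:1][N+:9](C)=[CH2:6]`. Its two nitrogens, N1 and N9, are bonded to each other. N1 carries the formal negative charge and bears an acetyl group. N9 carries the formal positive charge, bears a methyl group, and is joined by the drawn double bond to C6, a methylene end. The three atoms N1, N9 and C6 make up the reacting unit of this partner: N1 and C6 stand at its two ends, and N9 stands between them and gains no new bond to the alkene.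

The alkene is `CO[C:8](C)=[CH2:3]`. Its double bond joins C3, a methylene end, to C8. C8 bears two groups, a methoxy group attached through its oxygen and a methyl group, while C3 bears hydrogens alone. As drawn, then, every substituent of this alkene sits on one of its two carbons.

The new bond C6-C8 links the methylene end of the azomethine imine to the alkene carbon that bears the methoxy and methyl groups. The new bond N1-C3 links the nitrogen that bears the acetyl group to the methylene end of the alkene. The substituents stay where they are: the acetyl group on N1, the methyl group on N9, the methoxy and methyl groups on C8.

The product is `CO[C@:8]1(C)[CH2:6][N:9](C)[N:1](C(C)=O)[CH2:3]1`. It holds a saturated five-membered ring of two nitrogens and three carbons. Going round that ring from C8, one meets C6, N9, N1 and C3, and then C8 again, so the two former methylene carbons flank C8 and each of them is bonded to one nitrogen. The formal charges of the azomethine imine are gone in this structure: N1 and N9 are both neutral and each has three bonds to its neighbours. C8 now carries four different groups and is drawn with a defined configuration. The transition state of this step has the exo shape, and the path of the step runs from that saddle point down to both ends. Endo and exo go by the alkene's methyl group here, and not by its ether group.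

At B3LYP-D3(BJ)/def2-SVP in the gas phase: electronic energies, counted from the complex of the two partners; a bond's progress is the share made of its change in Wiberg bond order between the path's two ends. 17.4 kcal/mol up to the saddle point, -33.6 kcal/mol from end to end of the path. The saddle point in numbers: C6-C8 2.15 Å (bond order 0.38) and N1-C3 2.24 Å (bond order 0.31). 35%: so far, on the mean, the two forming bonds have come at the saddle point; over 120 steps of the class, computed alike, the median is 31%, and the middle eight tenths run from 27% to 34%: this step lies at the upper edge of that span, within a point of its end. Halved at the median of their reaction energies, -37.5 kcal/mol, these steps show a median of 31% at the saddle points of the more downhill half and of 32% in the other half: within a point of each other: in this class the two halves do not part; this step is of the less downhill half. The 87 classes computed alike, cut in three by their median reaction energies: in the most downhill third (-107.9 kcal/mol to -31.5 kcal/mol) the classes' saddle points lie at a median of 27%, in the middle third at 39%, in the third at the uphill end (-9.5 kcal/mol to +39.7 kcal/mol) at 51%; this step's class, at -37.5 kcal/mol, is of the first third; for related steps textbooks know this direction, the more downhill the earlier the saddle point, as the Hammond postulate. A next step of this step's class has 4 points to allow for around the class's median: eight of ten or more of its steps keep within that.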